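`C/[CH:10]=[CH:8]/[CH2:4][O:7][c:3]1[cH:9][cH:12][c:6]([N+](=O)[O-])[cH:13][cH:2]1>>C[C@@H:10]([CH:8]=[CH2:4])[C@@H:9]1[C:3](=[O:7])[CH:2]=[CH:13][C:6]([N+](=O)[O-])=[CH:12]1`

As drawn, the reactant is an aryl ether: a benzene ring with a nitro group opposite the oxygen, which carries a butenyl chain ending in a methyl group. The product is a cyclohexadienone with a ring ketone beside a saturated ring carbon that bears the branched butenyl group. One bond forms, C9-C10, and one breaks, O7-C4. The transition state is a six-membered ring in a chair shape.

Reactant end of the path, transition state, product end: in that order, the labelled atoms' IAO charges, at B3LYP-D3(BJ)/def2-SVP, in e: C9 -0.17, -0.17, -0.16; C3 0.23, 0.29, 0.35; O7 -0.32, -0.45, -0.40; C4 -0.04, -0.15, -0.28; C8 -0.17, -0.16, -0.12; C10 -0.11, -0.02, -0.07; C12 -0.12, -0.11, -0.07; C6 0.01, 0.01, 0.01; C13 -0.11, -0.13, -0.12; C2 -0.20, -0.18, -0.18.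

O7 is the ether oxygen of the reactant and the ketone oxygen of the product; C4 is the methylene carbon attached to it, which ends as the terminal carbon of the vinyl group. In the calculation, among the labelled atoms O7 and C4 have become more negative on the way to the transition state, by 0.13 e and 0.11 e, more than any other. About half of the shift in charge on the labelled atoms is done by the transition state.

Bond by bond, the Wiberg order (IAO basis, at B3LYP-D3(BJ)/def2-SVP) at the reactant end of the path, the transition state, the product end: C9-C10 0.00, 0.35, 0.91; O7-C4 0.93, 0.21, 0.00; C3-O7 1.10, 1.52, 1.81; C4-C8 1.03, 1.59, 1.96; C9-C3 1.33, 1.14, 0.96; C8-C10 1.91, 1.35, 1.02; C9-C12 1.49, 1.29, 1.04; C12-C6 1.35, 1.50, 1.72; C13-C2 1.45, 1.63, 1.75.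

C9 is the ring carbon next to the oxygen-bearing carbon C3, and C10 is the alkene carbon that carries the methyl group. For the two bonds drawn as made or unmade, at the transition state O7-C4, which breaks, has gone through 78% of its change in bond order, the most among the bonds that form or break, and C9-C10, which forms, through 39%, the least. Over the bonds that form or break (C9-C10 and O7-C4), and not over those that only change their order, the synchronicity at the transition state comes to 0.66; at 1 all of them would have gone through the same share of their change in bond order.

At O7 the ether bond to the chain meets the bond to the ring, and at C4 the same ether bond meets the bond into the allyl unit. Reactant end of the path, transition state, product end: in that order, the sum of the Wiberg orders of the changing bonds that end at one atom: O7 (O7-C4 and C3-O7): 2.03, 1.73, 1.81, the transition state's neither the lowest nor the highest of the three by as much as 0.10; C4 (O7-C4 and C4-C8): 1.96, 1.80, 1.96, the transition state's the lowest of the three.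

For the migration of the butenyl chain from O7 to C9, the computed path shows a barrier in electronic energy above the reactant at its lowest located minimum at ωB97M-V/def2-TZVP//B3LYP-D3(BJ)/def2-SVP in the gas phase that comes to 40.7 kcal/mol.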